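I start from the drawn step of the fluoro member: `FC(F)(F)/[CH:9]=[CH:6]/[CH:8]=[CH2:3].FC[CH:1]=[O:4]>>FC[C@H:1]1[C@@H:9](C(F)(F)F)[CH:6]=[CH:8][CH2:3][O:4]1`. Two bonds have to form, C9-C1 and C3-O4. C9 is one end of the diene and C3 is the other. C1 is the aldehyde carbon and O4 is the aldehyde oxygen. No bond is lost outright. C1-O4 drops to a single bond. C9-C6 drops to a single bond, and so does C8-C3. C6-C8 rises to a double bond. The reacting atoms C1, C9, C6, C8, C3 and O4 make a ring of six atoms at the transition state.

Now, what differs? The diene `[CH2:3]=[CH:8]/[CH:6]=[CH:9]/C(F)(F)F` stays in every member, with its trifluoromethyl group on C9. The change sits on the aldehyde. In the fluoro member the aldehyde is `[O:4]=[CH:1]CF`, with a fluorine on the methylene carbon bonded to C1. In the other three, that methylene carbon bears a benzene ring: `O=CCc1ccc(Br)cc1` for 4-bromophenyl, `O=CCc1c(F)c(F)c(F)c(F)c1F` for pentafluorophenyl and `O=CCc1ccc(F)cc1` for 4-fluorophenyl. That gives me two groups as drawn, one with the fluorine at that place and three with a ring there. Within the three, 4-bromophenyl and 4-fluorophenyl each carry one halogen para to the methylene carbon. Pentafluorophenyl has fluorine on all five free ring carbons. None of these varied atoms is a reacting atom.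

I have two questions. How high is each barrier? And what else changes from member to member along with it?

I need energies now. The level is ωB97M-V/def2-TZVP//B3LYP-D3(BJ)/def2-SVP in the gas phase, the energies are given in electronic energy and a barrier is counted from the separated molecules, unless something else is named. I set the fluoro member beside one ring member: the barrier in electronic energy above the separated molecules at ωB97M-V/def2-TZVP//B3LYP-D3(BJ)/def2-SVP in the gas phase for the fluoro member, 23.6 kcal/mol, is higher than that for the 4-bromophenyl member, 22.2 kcal/mol. Then I put the other two ring members side by side: the barrier in electronic energy above the separated molecules at ωB97M-V/def2-TZVP//B3LYP-D3(BJ)/def2-SVP in the gas phase for the pentafluorophenyl member, 23.2 kcal/mol, and that for the 4-fluorophenyl member, 22.8 kcal/mol, are about the same. Across all four, the calculation puts a range of 1.4 kcal/mol between the lowest and the highest value of the barrier in electronic energy above the separated molecules at ωB97M-V/def2-TZVP//B3LYP-D3(BJ)/def2-SVP in the gas phase in the series.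

I take one quantity at a time, starting with the energy of the whole step. In rising order of the reaction energy in electronic energy between the separate, relaxed molecules of the two sides at ωB97M-V/def2-TZVP//B3LYP-D3(BJ)/def2-SVP in the gas phase: the fluoro member, -28.4 kcal/mol; the pentafluorophenyl member, -27.3 kcal/mol, and the 4-bromophenyl member, -27.0 kcal/mol, and the 4-fluorophenyl member, -26.4 kcal/mol, about the same.

Next I turn to the transition state itself. Where does it stand on the path? The transition state is central in all four members.

To ask how far the bonds have come, I need a measure. By bond order is meant the Wiberg bond order in the IAO basis, at B3LYP-D3(BJ)/def2-SVP. How far have the two forming bonds come on average? The two forming bonds have made 42% of their change in bond order on average at the transition state of the fluoro member, and the two forming bonds have made 43% of their change in bond order on average at the transition state of the 4-bromophenyl member. For the other two, the two forming bonds have made 44% of their change in bond order on average at the transition state of the pentafluorophenyl member, and the two forming bonds have made 43% of their change in bond order on average at the transition state of the 4-fluorophenyl member.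

I take the two bonds apart in one ring member. C9-C1 has covered 46% of the way to its product bond order at the transition state of the pentafluorophenyl member, and C3-O4 has covered 43% of the way to its product bond order.

How evenly do the bonds change across the series? I read a synchronicity of 0.94 at the transition state of the fluoro member and a synchronicity of 0.91 at the transition state of the 4-bromophenyl member. Next I read a synchronicity of 0.97 at the transition state of the pentafluorophenyl member and a synchronicity of 0.91 at the transition state of the 4-fluorophenyl member.

One distance remains, the contact between the diene end and the aldehyde oxygen. The optimised structures have C3-O4 at 1.98 Å at the transition state of the fluoro member and C3-O4 at 1.99 Å at the transition state of the 4-bromophenyl member. The remaining two have C3-O4 at 1.95 Å at the transition state of the pentafluorophenyl member and C3-O4 at 1.98 Å at the transition state of the 4-fluorophenyl member.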